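Let us put the step on the board as drawn: `[H]/N=[C:1](\N)[CH:8](/[C:9](C)=[N:5]/[H])[NH2:6]>>[H]/N=[C:1](\N)[C:9](C)([NH2:5])/[CH:8]=[N:6]/[H]`. Of the two nitrogen atoms that exchange a hydrogen, the amino nitrogen and the nitrogen of the methyl-bearing imine, which is most negative at the transition state of the three places?

The reactant is a chain with an amidine group, a carbon bearing an amino group, and a methyl imine. In the product the amidine group sits on the methyl-bearing carbon. C9-C1 and N5-H6 form, C8-C1 and N6-H6 break.

Reactant end of the path, transition state, product end: in that order, the named atoms' IAO charges, at B3LYP-D3(BJ)/def2-SVP, in e: C1 0.27, 0.20, 0.26; C8 -0.02, 0.02, 0.05; N6 -0.56, -0.67, -0.40; H6 0.24, 0.29, 0.24; N5 -0.44, -0.37, -0.57; C9 0.18, 0.23, 0.11.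

N6 is the nitrogen of the amino group on the central carbon of the reactant, and it becomes the imine nitrogen of the product; in the calculation, N6 is more negative at the transition state than at either end of the path: by 0.11 e than at the reactant end, by 0.27 e than at the product end.

Bond by bond, the Wiberg order (IAO basis, at B3LYP-D3(BJ)/def2-SVP) at the reactant end of the path, the transition state, the product end: C9-C1 0.01, 0.19, 0.91; N5-H6 0.03, 0.74, 0.89; C8-C1 0.95, 0.52, 0.01; N6-H6 0.90, 0.14, 0.03; C8-N6 1.04, 1.43, 1.99; C9-N5 1.94, 1.50, 1.04.

N6-H6 is the bond from that amino nitrogen to the migrating hydrogen, and C9-C1 joins the amidine carbon to the methyl-bearing carbon; we read that of the bonds that form or break, N6-H6, which breaks, has come furthest at the transition state, 87% of its change in bond order, and C9-C1, which forms, least, 21%.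

The synchronicity at the transition state is 0.71: it is counted only over the bonds that form or break (C9-C1, N5-H6, C8-C1 and N6-H6), not over those that only change their order, and 1 would mean that all of them have gone through the same share of their change in bond order.

In the mode that belongs to the single imaginary frequency of 415i cm-1 at the transition state, N6-H6 has the largest share of the stretching of the four forming and breaking bonds: 49%.

The Wiberg orders of an atom's own changing bonds, summed at the reactant end of the path, then at the transition state, then at the product end: N6 (N6-H6 and C8-N6): 1.94, 1.57, 2.02, with its lowest value at the transition state.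

Lowest at the transition state, by 0.10 or more against both ends, in 95, neither lowest nor highest by that much in 5, highest in 0: that is how the sum of the orders of an atom's changing bonds stands in every 100 named atoms, in the steps computed for this set as this one was, that have two or more such bonds and are more negative at the transition state than at either end of the path; N6 is among the 95 with the lowest sum at the transition state.

For this migration of the amidine group with the hydrogen, through a ring of six reacting atoms, the computed climb is a barrier of 56.9 kcal/mol in electronic energy above the minimum at the reactant end of the path at ωB97M-V/def2-TZVP//B3LYP-D3(BJ)/def2-SVP in the gas phase.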